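A: Here is the structure: `[CH2:3]1[O:1][CH2:7][CH2:4][C:5]([NH2:6])([CH2:2]1)[c:8]1scc(n1)-c1cc(C(C)(C)C)c(c(C(C)(C)C)c1)O`

B: Start at the phenol end. The hydroxyl group sits on a benzene ring, each carbon beside it carries a tertiary butyl group, and the carbon across from it bonds to a thiazole.

A: Through the thiazole we reach C8, bonded to both its sulfur and its nitrogen. C8 bonds to C5, which also holds the amino nitrogen N6.

B: C5 belongs to the six-membered ring C5-C2-C3-O1-C7-C4, with O1 across from it. That ring is the moving part.

A: What does it do?

B: The motion is a tetrahydropyran ring passing out of its chair. In the chair, C8 on C5 is equatorial and N6 on C5 is axial.

A: Where do the numbers come from?

B: OrbMol v2 (a neural network potential) produced both geometries and energies.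

A: The forecast came first, from the drawing alone.

B: The forecaster began from a saturated carbocycle with a methylene swapped for oxygen, reasoning that the shorter carbon–oxygen bonds puckered the ring a little while their torsions cost less to twist. With the substituents on C5, opposite O1, the oxygen's lone pairs were judged to have no part in the motion. The axial N6 was thought to meet the axial hydrogens on C7 and C3, which strained the starting chair a little, while the thiazole could turn away from any crowding. Paired groups on a single carbon seemed to burden the chair slightly more than the flexible forms, and reaching the twist-boat promised relief from the axial contact at the price of some new eclipsing at C5. A weak contact between the amine and the thiazole nitrogen or sulfur, tuned to the chair, was expected to lose part of its stabilisation and offset some of that relief. The tertiary butyl phenol end was dismissed as too distant to matter. The forecaster settled on a barrier and a twist-boat energy each a little below those of the parent ring.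

A: What did the calculation find?

B: The potential imitates ωB97M-V/def2-TZVPD. The two minima are a chair and a twist-boat. The ring's puckering amplitude moves from 0.57 Å through 0.58 Å at the top to 0.75 Å. Gas-phase electronic energy is meant, counted from the first minimum. The ring makes a climb of 11.3 kcal/mol to the saddle point. The barrier is that of a single initial conformer. The step ends 6.1 kcal/mol above its start, and the twist-boat then faces 5.2 kcal/mol for the reverse step.

A: Does the ring reach its other chair here?

B: The other chair lies beyond this step and was not calculated.

A: Is the drawn chair the better of the two, then?

B: A chair with an axial group need not be the lower of the ring's two chairs.

A: How did the forecast do on the barrier?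

B: For the barrier the forecast was 9.8 kcal/mol, 1.5 kcal/mol too low.

A: And on the twist-boat?

B: The guess for the end minus the start, 5.2 kcal/mol, ended up 0.9 kcal/mol too low.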